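Start with what the forecaster could see, and what it could not. It saw the drawn structures, the list of bonds that change, and what was asked. It saw no number. You are in the same position for a moment, so look at the reactant `[H]/N=[C:2](\[C:4](N)=O)[NH:3]C`. C2 is the amidine carbon. It carries an imine nitrogen, the methylated nitrogen N3 with its hydrogen H3, and the carboxamide carbon C4. The products are `CN=C=N` and `NC=O`.

What has to happen? C4-C2 breaks. N3-H3 breaks. C4-H3 forms. The reacting atoms N3, C2, C4 and H3 form a ring of four atoms at the transition state.

How did the forecast go from there? The forecaster reasoned that a four-centre hydrogen transfer is an awkward arrangement, and that the carbonyl carbon would have no great appetite for the migrating hydrogen. It thought that the carbon-carbon bond to be cut was an ordinary single bond with no special weakening. On that reasoning the barrier was expected to be high. For the geometry, the forecaster pictured the carbon-carbon bond as clearly stretched at the saddle point, and it expected the new bond to hydrogen to be still some way from its final length. The forecaster judged the product side to be the less stable one and bond breaking to be advanced, so it expected a late transition state.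

Now to the calculation, geometry before energy. Take the hydrogen's new bond. In the optimised saddle point you find C4-H3 measuring 1.49 Å at the transition state, against C4-H3 measuring 1.12 Å at the product end of the path. The blind forecast of 1.40 Å for C4-H3 at the transition state came out 0.09 Å too short, which counts as a hit.

And the bond being cut? It starts with C4-C2 measuring 1.53 Å at the reactant end of the path, and the saddle point has C4-C2 measuring 2.28 Å at the transition state. On this distance, the forecast of 2.05 Å for C4-C2 came out 0.23 Å too short. The third bond of the ring goes from N3-H3 measuring 1.01 Å at the reactant end of the path to N3-H3 measuring 1.24 Å at the transition state.

What moves when the molecule crosses the top? The saddle point has a single imaginary frequency of 2072i cm-1. Within that mode, C4-H3 makes up 61% of the stretching of the three forming and breaking bonds in the imaginary mode, and N3-H3 makes up 39% of the stretching of the three forming and breaking bonds in the imaginary mode. For the carbon-carbon bond, C4-C2 makes up 0% of the stretching of the three forming and breaking bonds in the imaginary mode.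

How high is the top? You need a convention here: energies are given in electronic energy at ωB97M-V/def2-TZVP//B3LYP-D3(BJ)/def2-SVP in the gas phase, unless something else is named, and a barrier is counted from the minimum at the reactant end of the path. Two other levels come ahead of it. One gives a 94.0 kcal/mol barrier in electronic energy above the minimum at the reactant end of the path at B3LYP-D3(BJ)/def2-SVP in the gas phase. Another gives a 97.3 kcal/mol barrier in electronic energy above the minimum at the reactant end of the path at M06-2X/def2-TZVP//B3LYP-D3(BJ)/def2-SVP in the gas phase. The reference value is a 97.6 kcal/mol barrier in electronic energy above the minimum at the reactant end of the path at ωB97M-V/def2-TZVP//B3LYP-D3(BJ)/def2-SVP in the gas phase. As for the height, the blind forecast of 60.0 kcal/mol for the barrier in electronic energy above the minimum at the reactant end of the path at ωB97M-V/def2-TZVP//B3LYP-D3(BJ)/def2-SVP in the gas phase came out 37.6 kcal/mol too low. Across the whole step the calculation gives a reaction energy of 23.4 kcal/mol in electronic energy between the minima at the two ends of the path at ωB97M-V/def2-TZVP//B3LYP-D3(BJ)/def2-SVP in the gas phase.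

How far have the bonds come at the top? A word on definitions: the charges are IAO charges and the bond orders are of Wiberg's kind, in the IAO basis, at B3LYP-D3(BJ)/def2-SVP. Bond by bond, C4-C2 has made 77% of its change in bond order at the transition state, while N3-H3 has made 49% of its change in bond order. For the hydrogen's new bond, C4-H3 has made 36% of its change in bond order. Over the set, the three forming and breaking bonds have made 54% of their change in bond order on average. You can also note N3-C2 with a bond order of 1.56. Where does that place the saddle point on the path? The blind forecast that the transition state would be late does not hold: the saddle point is central.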